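`C[C:5]#[N+:8][O-:1].CC[C:6](C)=[S:7]>>CC[C@@:6]1(C)[O:1][N:8]=[C:5](C)[S:7]1`

`C[C:5]#[N+:8][O-:1].C[C:6](c1ncco1)=[S:7]>>C[C:5]1=[N:8][O:1][C@:6](C)(c2ncco2)[S:7]1`

Taken from left to right as drawn, each of the two reactions is a 1,3-dipolar cycloaddition of a nitrile oxide to a thiocarbonyl group.

Where the ethyl member has an ethyl group on C6, the oxazol-2-yl member has an oxazol-2-yl group: this is the single change between the two structures. On both sides of each reaction this group is bonded directly to C6, an atom whose bonds change. The ethyl group is attached through its methylene carbon, and the oxazol-2-yl group through the ring carbon between the nitrogen and the oxygen of its ring. The left-hand side of each reaction holds two molecules. One is the nitrile oxide, the same in both members, with a methyl group on C5, a triple bond C5-N8, a positive charge on N8, and O1 bonded to N8 with a negative charge. The other is the thiocarbonyl partner, in which C6 carries a methyl group and the changed group and is double-bonded to S7. The right-hand side of each reaction holds one molecule, with a ring of five atoms: C6, O1, N8, C5 and S7. Two bonds are new there, C5-S7 and O1-C6. No bond is gone: C5-N8 is a double bond, S7-C6 drops to a single bond, and the formal charges on N8 and O1 are absent.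

Lower means further towards the negative; at 1.0 kcal/mol or less apart, two reaction energies are too close to call; the reaction energies compared come from the single level B3LYP-D3(BJ)/def2-SVP, for the gas phase; a reaction energy is, for both members, the difference between the separate, relaxed molecules of the two sides, left-hand side subtracted from right-hand side; the structures of reactants and products were optimised once, at B3LYP-D3(BJ)/def2-SVP, and their harmonic frequencies come from that level too; each free energy is that of ideal gases at 1 atm and 298.15 K; both reactions join two molecules into one; the entropy lost with the free motion of two molecules enters only the free energy, with a plus sign. In electronic energy the reaction energy of the ethyl member is -42.1 kcal/mol and that of the oxazol-2-yl member -35.2 kcal/mol, so that the ethyl member lies 6.9 kcal/mol lower. In free energy, -25.6 kcal/mol is computed as the reaction energy of the ethyl member, -19.7 kcal/mol as that of the oxazol-2-yl member; the ethyl member's reaction energy is the lower of the two, by 5.9 kcal/mol. Subtracting the ethyl member's reaction energy from the oxazol-2-yl member's gives the energy of a formal exchange: the oxazol-2-yl member's reaction forwards, the ethyl member's backwards. The step from electronic energy to free energy changes the reaction energy of the ethyl member by +16.5 kcal/mol and that of the oxazol-2-yl member by +15.5 kcal/mol; with its sign, the difference is +6.9 kcal/mol before and +5.9 kcal/mol after the change, 1.0 kcal/mol apart. For this class the count runs over 83 pairs, which draw on 59 reactions: one reaction energy shifts by 16.4 kcal/mol and a pair's difference by 0.8 kcal/mol (median sizes); in eight pairs out of ten the difference changes by 1.0 kcal/mol at most; for the 55 pairs that can be ranked in electronic energy, the ranking in free energy is the same in 53, reversed in none and too close to call in 2; the pairs counted for the class include this pair. If a further pair from the class is to be judged, the difference in electronic energy serves as the estimate in free energy, to within 1.0 kcal/mol eight times out of ten; the ranking is kept in 53 of 55 ranked pairs; single reaction energies are shifted at least twice as much, 16.4 kcal/mol against 0.8 kcal/mol in the median; what is measured is the change of the kind of energy, not the error of the harmonic treatment. Held against that rule, this pair's difference changes by 1.0 kcal/mol, within the rule's 1.0 kcal/mol; the ranking is the same both times: the ethyl member lies lower in electronic energy and in free energy.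

How often such an estimate holds was counted on some computed cases of the class; for further cases it may hold less often.

With the geometries unchanged, a better level, ωB97M-V/def2-TZVP, gives electronic reaction energies of -48.5 kcal/mol for the ethyl member and -44.0 kcal/mol for the oxazol-2-yl member.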